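`[H]/N=C\[N+:1](C)([O-:2])[CH:9](C)C`

Look first at what the two reactions share. In both, N1 is a positively charged nitrogen that carries a methyl group, the negatively charged oxygen O2 and the isopropyl carbon C9. In both, C9-N1 breaks and C9-O2 forms, and the product is a single molecule in which C9 is bonded to O2 while the bond between N1 and O2 is kept. Here is one of them as drawn: `[H]/N=C\[N+:1](C)([O-:2])[CH:9](C)C>>[H]/N=C\[N:1](C)[O:2][CH:9](C)C`. The other is `C[CH:9](C)[N+:1](C)(C#N)[O-:2]>>C[CH:9](C)[O:2][N:1](C)C#N`.

What is changed? Only the fourth group on N1. In `[H]/N=C\[N+:1](C)([O-:2])[CH:9](C)C` it is the iminomethyl (cis) group; in `C[CH:9](C)[N+:1](C)([O-:2])C#N` it is the cyano group. Where does it sit? Directly on N1, an atom that gives up a bond, and one atom away from both O2 and C9.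

That leaves you with questions. How high is each barrier? How far has each of the two changing bonds come at each saddle point? What charge do the reacting atoms carry there? Where does each step finish in energy?

Before any energy, the convention: barriers are counted from the reactant as the data set optimised it on its own; unless something else is named they are given in electronic energy, in the gas phase, at B3LYP-D3/TZVP. The energies are the RGD1 data set's own, at B3LYP-D3/TZVP; the set assigned each saddle point to its reaction with a trained classifier and reports no path followed from any of them at a DFT level; bond orders and charges are ours, at B3LYP-D3(BJ)/def2-SVP on the data set's geometries. Now the barriers: going from the cyano member to the iminomethyl (cis) member raises the barrier in electronic energy at B3LYP-D3/TZVP in the gas phase (above the reactant as the data set optimised it on its own) by 13.6 kcal/mol, from 40.6 kcal/mol to 54.2 kcal/mol.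

Next you look at the two saddle points, one bond at a time. A word on terms: by bond order is meant the Wiberg bond order in the IAO basis, by charge the IAO charge, at B3LYP-D3(BJ)/def2-SVP on the data set's geometries.

The varied group stands on N1. The bond to ask about at this point is C9-N1. Does its share of change differ between the members? In the calculation, the two members are about the same in the share of its change in bond order that C9-N1 has made, the charge on N1, the charge on C9 and the charge on O2, all at the transition state. Note that the three charges are covered there as well.

Then comes the forming bond. For C9-O2 the computed bond orders say that the share of its change in bond order that C9-O2 has made at the transition state of the cyano member, 20%, is smaller than that at the transition state of the iminomethyl (cis) member, 26%.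

How do the two bonds stand to each other inside each member? For the iminomethyl (cis) case, C9-N1 is further along than C9-O2 at the transition state of the iminomethyl (cis) member. For the cyano case, at the transition state of the cyano member, C9-O2 is less advanced than C9-N1. On the position of the saddle point between the two sides, the transition state is central in both members.

One question is left, the energy of the product side. On that point, the reaction energy in electronic energy at B3LYP-D3/TZVP in the gas phase (between the molecules of the two sides, each as the data set optimised it on its own) for the cyano member, -29.5 kcal/mol, is lower than that for the iminomethyl (cis) member, -19.7 kcal/mol.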